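Student: How close can a forecast made from the structures alone come to the calculated transition state and barrier of this step?

Tutor: Let us go slowly, and begin with what the forecaster could see. It could see the structures, the bonds that change, the level and the medium; it could see no number of the calculation. So read the reaction from left to right, as it did: `CCC[C:1]#[N+:9][S-:5].C/[CH:4]=[CH:8]\C=O>>CCC[C:1]1=[N:9][S:5][C@@H:4](C)[C@H:8]1C=O`.

As drawn, from left to right, this step is a 1,3-dipolar cycloaddition of a nitrile sulfide to an alkene. Partner A is `CCC[C:1]#[N+:9][S-:5]`, which bears C1, S5 and N9, and partner B is `C/[CH:4]=[CH:8]\C=O`, which bears C4 and C8.

Look at the drawing for a moment. Partner A ends in the three atoms C1, N9 and S5, with a triple bond from C1 to N9, a positive charge on N9 and a negative charge on S5. A propyl chain stands on C1. Partner B has a double bond between C4 and C8, with the methyl group on C4 and the aldehyde group on C8. In the product C1 is bonded to C8 and S5 is bonded to C4, so two bonds form. A double bond now joins C1 to N9, and a single bond joins C4 to C8. The ring drawn in the product has five members.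

What might someone reason from that alone? The forecaster reasoned that partner A was a high-energy dipole and that the step would be strongly exothermic. It reasoned that the transition state should therefore come early, with both forming bonds still long. The forecaster thought that a sulfur-carbon bond was longer by nature than a carbon-carbon bond, so S5-C4 should be the longer of the two distances at the transition state. The forecaster judged that the aldehyde group would activate the alkene and that the methyl group on C4 would add a small cost. The forecaster reasoned from these two effects to its figure for the barrier.

Now turn to the calculation, one item at a time. How many stages does the path have? Along the path the bonds change in one stage. The saddle point has a single imaginary frequency of 349i cm-1. C1-C8 makes up 71% of the stretching of the two forming bonds in the imaginary mode, and S5-C4 makes up 29% of the stretching of the two forming bonds in the imaginary mode.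

Start with the two carbons that must join. The computed structure has C1-C8 at 2.30 Å at the transition state. The forecast of 2.25 Å for C1-C8 is 0.05 Å shorter than the calculated value and counts as a hit. The path closes with C1-C8 at 1.55 Å at the product end of the path.

The sulfur and its carbon come next. The same structure has S5-C4 at 2.50 Å at the transition state. The forecast of 2.55 Å for S5-C4 is 0.05 Å longer than the calculated value and counts as a hit. Here the path closes with S5-C4 at 1.86 Å at the product end of the path.

Lengths are one measure of a changing bond, and bond orders are another; the bond orders are of Wiberg's kind, in the IAO basis and the charges are IAO charges, at B3LYP-D3(BJ)/def2-SVP. The two forming bonds show C1-C8 with a bond order of 0.26 at the transition state and S5-C4 with a bond order of 0.39. The other two changing bonds carry C1-N9 with a bond order of 2.21 and C8-C4 with a bond order of 1.46. How far have the forming bonds come? C1-C8 has covered 27% of the way to its product bond order, and S5-C4 has covered 39% of the way to its product bond order. The two forming bonds have made 33% of their change in bond order on average. That brings us to the look of the transition state: the blind forecast that the transition state would be early holds: the transition state is early.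

Charges are the next thing to inspect. S5 carries a charge of -0.15 e on S5 at the reactant end of the path, and then a charge of 0.05 e on S5 at the transition state. C4 carries a charge of -0.04 e on C4 at the reactant end of the path, and then a charge of -0.09 e on C4 at the transition state.

Now for the energies. Unless something else is named, an energy here is an electronic energy with zero-point energy at ωB97M-V/def2-TZVP on geometries from B3LYP-D3(BJ)/def2-SVP in the gas phase, and a barrier is counted from the separated molecules. Each partner has to be bent into shape for the saddle point. Partner A needs 16.3 kcal/mol of electronic energy to distort partner A into its transition-state shape at B3LYP-D3(BJ)/def2-SVP in the gas phase. Partner B needs 8.8 kcal/mol of electronic energy to distort partner B into its transition-state shape at B3LYP-D3(BJ)/def2-SVP in the gas phase. Against those costs stands an electronic interaction energy of -26.0 kcal/mol between the two distorted partners at the transition state at B3LYP-D3(BJ)/def2-SVP in the gas phase.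

For the whole step, the calculation arrives at a reaction energy in electronic energy with zero-point energy between the separate, relaxed molecules of the two sides at ωB97M-V/def2-TZVP//B3LYP-D3(BJ)/def2-SVP in the gas phase that comes to -42.9 kcal/mol. That leaves the height of the pass itself, and here the step has a barrier in electronic energy with zero-point energy above the separated molecules at ωB97M-V/def2-TZVP//B3LYP-D3(BJ)/def2-SVP in the gas phase that comes to 4.4 kcal/mol. The blind forecast of 11.0 kcal/mol for the barrier in electronic energy with zero-point energy above the separated molecules at ωB97M-V/def2-TZVP//B3LYP-D3(BJ)/def2-SVP in the gas phase lies 6.6 kcal/mol over the calculated value.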